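Student: Could you walk me through the step `CCOC(=O)[C:4](=[CH2:6])[CH2:3][N+:8](C)(C)[O-:7]>>CCOC(=O)[C:4]([CH2:6][O:7][N:8](C)C)=[CH2:3]`, bond by bond?

Tutor: C6-O7 has to be made and C3-N8 has to be broken; those are the two bonds that the drawing marks as forming and breaking. The step drawn here, read from left to right, is a [2,3]-Meisenheimer rearrangement of an allylic amine oxide. Let us read the left side atom by atom. N8 carries two methyl groups and O7. N8 has a positive formal charge and O7 a negative one. C3 is a methylene group that joins N8 to C4. C4 bears the ethyl ester group and is double-bonded to C6, a methylene end.

Now the right side. O7 links N8 to C6, and neither N8 nor O7 carries a formal charge. N8 still has its two methyl groups, and the ester group still stands on C4. Take C3, C4 and C6 as a chain of three carbons. On the left, C3 is the single-bonded end and holds N8, and C6 is the double-bonded end. On the right, C6 is the single-bonded end and holds O7, and C3 is the double-bonded end. In the drawing, C4-C3 rises to a double bond and C6-C4 drops to a single bond.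

Now we leave the drawing and turn to the calculation. Energies are given in electronic energy at B3LYP-D3(BJ)/def2-SVP in the gas phase, unless something else is named, and a barrier is counted from the minimum at the reactant end of the path. Throughout, bond orders are Wiberg bond orders in the IAO basis. In the calculation, the path runs in one stage.

Keep your eye on C6-O7 and C3-N8. 26% into the stretch of the path in which the bonds change, the electronic energy at B3LYP-D3(BJ)/def2-SVP in the gas phase stands at 7.3 kcal/mol above the minimum at the reactant end of the path; C6-O7 is 2.28 Å long (bond order 0.20), C3-N8 is 1.69 Å long (0.72).

Where does the transition state lie? The transition state comes at 46% of the stretch of the path in which the bonds change. How high does it stand? The path has a barrier in electronic energy above the minimum at the reactant end of the path at B3LYP-D3(BJ)/def2-SVP in the gas phase that comes to 9.6 kcal/mol. Beside it stands a barrier in electronic energy above the minimum at the reactant end of the path at ωB97M-V/def2-TZVP//B3LYP-D3(BJ)/def2-SVP in the gas phase that comes to 16.7 kcal/mol. How far have the bond changes come there? Judged by how far the bond changes have come at the transition state, 43% on average (under 40% early, over 60% late), the transition state is central; the per cent of the stretch says where it lies on the way, which is another measure.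

Then look again at C6-O7 and C3-N8. 50% into the stretch of the path in which the bonds change, the electronic energy at B3LYP-D3(BJ)/def2-SVP in the gas phase stands at 9.5 kcal/mol above the minimum at the reactant end of the path; C6-O7 is 1.93 Å long (bond order 0.48), C3-N8 is 2.01 Å long (0.43). At 50% of that stretch the path is not yet at its end: the energy there lies 23.2 kcal/mol above the minimum at the product end of the path. The step has a reaction energy of -13.7 kcal/mol in electronic energy between the minima at the two ends of the path at B3LYP-D3(BJ)/def2-SVP in the gas phase.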